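`COc1cccc([N+:1]([CH-:8][CH:5]=[CH2:7])=[CH2:2])c1`

Which bonds have to be made and broken among N1, C2, C5, C7 and C8? You read them off the drawing: `COc1cccc([N+:1]([CH-:8][CH:5]=[CH2:7])=[CH2:2])c1>>COc1cccc([N:1]2[CH:8]=[CH:5][CH2:7][CH2:2]2)c1`. As drawn, from left to right, this step is a 1,5-electrocyclisation of a C-vinyl azomethine ylide.

What do you have on the left? An open-chain ylide, in which N1 carries the formal positive charge and C8 the formal negative one. N1 is double-bonded to C2, a methylene end. C8 is joined to C5, and C5 is joined by a double bond to C7, a second methylene end. What else sits at these atoms? N1 bears a phenyl ring with a methoxy group meta to the nitrogen, and C8 and C5 each bear one hydrogen.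

And on the right? A molecule with no formal charges: a five-membered ring of four carbons and one nitrogen, with one carbon-carbon double bond in the ring and the methoxy-substituted aryl group on the nitrogen.

Now the bonds. C2-C7 forms, the one new bond, and it closes the ring by joining the two methylene ends. Which bond is gone? None outright: no pair of atoms comes apart as drawn. N1-C2 drops to a single bond, C5-C7 drops to a single bond, and C8-C5 rises to a double bond. Both formal charges are gone as well.

The class is one in which one molecule becomes another; a single level serves throughout, B3LYP-D3(BJ)/def2-SVP in the gas phase, for geometries and harmonic frequencies too; each reaction energy is the difference between the reactant and the product, each at its lowest located minimum: what the product side has, less what the reactant side has. This step has an electronic reaction energy of -42.5 kcal/mol; with zero-point energy it stands at -40.1 kcal/mol: a correction of +2.4 kcal/mol. Every vibration keeps some energy even at absolute zero, its zero-point energy; as many molecules leave as entered, and what changes is how stiff the vibrations are. Over 14,077 computed steps of every class in which one molecule becomes another (up to 26 non-hydrogen atoms), the correction has a median of 0.0 kcal/mol, and four in five lie between -0.9 kcal/mol and +1.8 kcal/mol; where no class is known, nothing is added to the electronic reaction energy; keep a margin of 1.8 kcal/mol. Among 124 counted steps of this class the median correction is +2.1 kcal/mol; +1.8 kcal/mol to +2.5 kcal/mol holds four in five; this step's own correction lies inside that range. To estimate the reaction energy with zero-point energy of a further step of this class, add 2.1 kcal/mol to its electronic reaction energy and allow 0.4 kcal/mol, that range's farthest reach from its median; such a margin covers the correction alone and says nothing of how accurate either reaction energy is. This step by the coarser rule: -42.5 kcal/mol unchanged, against -40.1 kcal/mol from the calculation, a gap of 2.4 kcal/mol, outside that rule's margin of 1.8 kcal/mol. With the class's median instead, -42.5 kcal/mol plus 2.1 kcal/mol makes -40.4 kcal/mol, 0.3 kcal/mol away from the computed -40.1 kcal/mol, inside the class's margin of 0.4 kcal/mol; the nearer estimate is the class's.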